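Which bonds have to be made and broken in `C[C@@:5]1(c2ccccc2F)[CH:8]=[CH:6][O:2]1>>C/[C:5](c1ccccc1F)=[CH:8]/[CH:6]=[O:2]`?

The step drawn here, read from left to right, is a four-electron ring opening of a 2H-oxete.

One bond breaks: O2-C5, the single bond between the ring oxygen and the quaternary carbon. The other three changes lie on pairs of atoms already bonded in the reactant, and no new pair of atoms is joined.

Which atoms make up the ring that opens? The reactant holds a four-membered ring of O2, C5, C8 and C6. O2 is joined to C5 and to C6, with a single bond to each. C6 and C8 share the ring's double bond, and each of these two carbons carries one hydrogen.

What sits at the quaternary carbon? Beside its two ring bonds, to O2 and to C8, C5 carries a methyl group and an ortho-fluorophenyl group. These four substituents differ, so C5 is a stereocentre, drawn with one defined configuration. The fluorine stands on the ring carbon next to the one bonded to C5.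

What is new in the product? It is an open chain, an unsaturated aldehyde. O2-C6 rises to a double bond, which makes C6 a carbonyl carbon bearing its hydrogen. C8-C5 rises to a double bond, and C6-C8 drops to a single bond. C5 now bears the methyl and ortho-fluorophenyl groups on a double-bonded carbon and is a stereocentre no longer. As drawn, the methyl group stands trans to C6 across the C8-C5 double bond.

Counted from the reactant at its lowest located minimum: electronic energies, gas phase, geometries from B3LYP-D3(BJ)/def2-SVP throughout.

-0.7 kcal/mol: by so much this step's barrier moves from B3LYP/def2-SVP, 27.1 kcal/mol, to B3LYP-D3(BJ)/def2-SVP, 26.4 kcal/mol.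

Eight of ten of the 206 steps of its class computed alike show a move between -0.9 kcal/mol and 0.0 kcal/mol, with a median of -0.5 kcal/mol: this step lies inside that span.

A small median move, -0.5 kcal/mol: on a next step of this class computed alike allow for 0.5 kcal/mol around the barrier at B3LYP/def2-SVP with the median added: so near the sum came to the barrier at B3LYP-D3(BJ)/def2-SVP in eight of ten or more of these steps.

On this step itself 27.1 kcal/mol with the median added gives 26.6 kcal/mol, 0.2 kcal/mol from the 26.4 kcal/mol at B3LYP-D3(BJ)/def2-SVP: within that allowance.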